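Bonds to make and break in `C=[C:2]([C-:9]=[NH2+:8])/[C:1](O)=C\C>>C=[C:2]=[C:9](/[C:1](O)=C\C)[NH2:8]`: C1-C9 has to form and C1-C2 has to break. In this step, as in every member of its class, a carbon-carbon bond forms, a carbon-carbon bond breaks, a carbon-carbon single bond becomes a double bond and a carbon-nitrogen double bond becomes a single bond; the members are steps that start from one molecule, all from a public data set and recomputed here. In the steps of one class the same bonds change and the same ones share an atom; the members have at most 10 non-hydrogen atoms.

The reactant is a single open-chain molecule with formal charges of opposite sign on neighbouring atoms: C9 bears the negative charge, N8 bears the positive one, and a double bond joins the two. N8 carries two hydrogens. C9 carries no hydrogen, and its other neighbour is C2. C2 is the branch point of the chain, with a double bond to a methylene end and single bonds to C9 and C1. C1 carries a hydroxyl group and a double bond to a carbon bearing one methyl group and one hydrogen. The atom that changes partner is C1, which shifts from C2 to C9, the next atom along. C9-N8 drops to a single bond, and C9-C2 rises to a double bond. At the saddle point, three of the four labelled atoms form a ring and the other lies outside it. The product has lost both formal charges: N8 is now a neutral amino group on C9, C9 also holds C1, and C2 has two double bonds, one to the methylene end and one to C9, which makes an allene unit.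

Counted from the minimum at the reactant end of the path: electronic energies, gas phase, geometries from B3LYP-D3(BJ)/def2-SVP throughout. The barrier of this step: 34.6 kcal/mol at B3LYP/def2-SVP; 34.4 kcal/mol at B3LYP-D3(BJ)/def2-SVP; the move, -0.2 kcal/mol. Among the 137 steps of its class computed alike the median move is +0.2 kcal/mol; between -0.4 kcal/mol and +0.6 kcal/mol lie eight of ten: this step lies inside that span. In the median the class hardly moves, by +0.2 kcal/mol: what matters is the allowance; take the barrier at B3LYP/def2-SVP of a next step computed alike and add the median of its class; the barrier at B3LYP-D3(BJ)/def2-SVP should lie within 0.6 kcal/mol of that: in the class itself that held for eight of ten or more of the steps. If nothing is added, this step's barrier at B3LYP/def2-SVP is 0.2 kcal/mol off the one at B3LYP-D3(BJ)/def2-SVP; the class's median added gives a sum of 34.8 kcal/mol, 0.4 kcal/mol away: within the allowance; here the barrier at B3LYP/def2-SVP taken as it is lies nearer than the sum. This step is itself among the 137 steps counted.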